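What could the forecaster see, and what not? It could see two drawn molecules, the product, the list of bonds that change, and the method to be used. It saw no energy, no length and no bond order. Partner A is `[H]/N=[C:5]1/CC[C:7]1=O`, which bears C5 and C7, and partner B is `[CH2:1]=[C:4]=N`, which bears C1 and C4. Partner A is drawn as a four-membered ring with a keto group on C7 and an imine group on the neighbouring C5. Partner B is a chain of three heavy atoms, with the methylene end at C1 and the middle carbon at C4. In the product `[H]/N=[C:5]1/CC[C:7](=O)[CH2:1]/[C:4]1=N\[H]` the ring has six members. C1-C7 forms, C4-C5 forms, and C7-C5 breaks, so the two carbons of partner B end up between C7 and C5.

From that much, how does one get to a geometry? The forecaster reasoned that C1 is the nucleophilic end of the chain and that C4 is its electrophilic carbon. It reasoned that C7 is the electrophilic site of the ring. To the forecaster, C5 could take on carbanion-like character once the ring bond stretches, because the imine nitrogen would absorb the charge. The forecaster concluded that C1 would approach C7 while the other new bond stays long at the saddle point. For the barrier, the forecaster argued that breaking a carbon-carbon single bond, bending a linear chain and making two bonds in one cyclic array should cost distortion before any stabilising interaction develops. It thought that whatever the product offers in stability would help only beyond the saddle point. The forecaster judged that the making and breaking of bonds would be in comparable progress overall, and it guessed a central transition state.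

What has to be known to test this? The geometry comes up for inspection at the outset. In the optimised saddle point the reacting atoms form a ring of four atoms, and it shows a C1-C7 distance of 1.67 Å at the transition state. On that contact, the forecast of 2.05 Å for C1-C7 came out 0.38 Å too long. The second new bond is the next to ask about: the same structure has a C4-C5 distance of 2.50 Å. The forecast of 2.50 Å for C4-C5 came out exactly right, which counts as a hit. The ring bond that has to go starts from a C7-C5 distance of 1.54 Å at the reactant end of the path and stands at a C7-C5 distance of 1.85 Å at the transition state.

Lengths alone do not say how far a bond has come, and a second measure is needed; charges are IAO charges and bond orders are Wiberg bond orders in the IAO basis, at B3LYP-D3(BJ)/def2-SVP. By that measure C1-C7 has made 75% of its change in bond order at the transition state, whereas C4-C5 has made 12% of its change in bond order. For the breaking bond, C7-C5 has made 41% of its change in bond order. And the whole set of bonds? The three forming and breaking bonds have made 43% of their change in bond order on average. As to where the saddle point lies between the two ends, the blind forecast that the transition state would be central holds: the saddle point is central.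

Is charge moving between the molecules? The population analysis says that partner B has given up 0.39 e of charge at the transition state.

Now the energies, which need a convention: unless something else is named, an energy here is an electronic energy at ωB97M-V/def2-TZVP on geometries from B3LYP-D3(BJ)/def2-SVP in the gas phase, and a barrier is counted from the complex of the two partners. What does it cost to bring each molecule into its shape at the saddle point? The 34.2 kcal/mol of electronic energy to distort partner A, the 20.4 kcal/mol of electronic energy to distort partner B and the electronic interaction energy of -9.3 kcal/mol between them add up to the barrier of 45.3 kcal/mol in electronic energy above the separated molecules at B3LYP-D3(BJ)/def2-SVP in the gas phase.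

How high, finally, is the climb from the complex, and does the answer depend on the functional? Another functional on the same geometries yields a barrier of 51.1 kcal/mol in electronic energy above the complex of the two partners at M06-2X/def2-TZVP//B3LYP-D3(BJ)/def2-SVP in the gas phase. The reference method arrives at a barrier of 52.6 kcal/mol in electronic energy above the complex of the two partners at ωB97M-V/def2-TZVP//B3LYP-D3(BJ)/def2-SVP in the gas phase. Set against this figure, the blind forecast of 33.0 kcal/mol for the barrier in electronic energy above the complex of the two partners at ωB97M-V/def2-TZVP//B3LYP-D3(BJ)/def2-SVP in the gas phase came out 19.6 kcal/mol too low.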